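As drawn, the furan `Cl[c:3]1[cH:9][cH:7][cH:4]o1` carries a chlorine on C3, one of the two ring carbons next to the ring oxygen; the other, C4, bears a hydrogen. In `[CH2:5]=[C:8](Br)C=O` the carbon C8 holds both a bromine and the aldehyde group, while C5 is a plain methylene end. The labelled reaction is `Cl[c:3]1o[cH:4][cH:7][cH:9]1.O=C[C:8](Br)=[CH2:5]>>O=C[C@:8]1(Br)[C@:3]2(Cl)O[C@@H:4]([CH:7]=[CH:9]2)[CH2:5]1`. Two bonds form, C3-C8 and C4-C5, and the ring oxygen ends up as a bridge between C3 and C4 in the bicyclic product `O=C[C@@]1(Br)C[C@@H]2C=C[C@@]1(Cl)O2`. The reacting atoms make a ring of six at the transition state, which has the exo shape with the aldehyde carbonyl s-cis to the reacting C5-C8 double bond.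

From the structures, the forecaster reasoned that an alkene bearing an aldehyde and a bromine should react readily with the oxygen-substituted diene. It reasoned that joining two fully substituted carbons would make the climb somewhat harder than for the unsubstituted pair. For the reaction energy the forecaster argued that two new single bonds would pay for two lost pi bonds, but that giving up the furan's cyclic conjugation for a bridged skeleton should reduce the gain.

For what comes next, the level is ωB97M-V/def2-TZVP//B3LYP-D3(BJ)/def2-SVP in the gas phase and the energies are given in electronic energy, unless something else is named; a barrier is counted from the separated molecules. The saddle point stands at a barrier of 17.7 kcal/mol in electronic energy above the separated molecules at ωB97M-V/def2-TZVP//B3LYP-D3(BJ)/def2-SVP in the gas phase. On this quantity, the blind forecast of 18.0 kcal/mol for the barrier in electronic energy above the separated molecules at ωB97M-V/def2-TZVP//B3LYP-D3(BJ)/def2-SVP in the gas phase was 0.3 kcal/mol too high, which counts as a hit. Product against reactants, the calculation finds a reaction energy in electronic energy between the separate, relaxed molecules of the two sides at ωB97M-V/def2-TZVP//B3LYP-D3(BJ)/def2-SVP in the gas phase that comes to -16.2 kcal/mol. The blind forecast of -14.0 kcal/mol for the reaction energy in electronic energy between the separate, relaxed molecules of the two sides at ωB97M-V/def2-TZVP//B3LYP-D3(BJ)/def2-SVP in the gas phase was 2.2 kcal/mol too high.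

The same saddle point can be counted from another starting point. Once the two molecules have settled into a complex, the climb is a barrier of 22.0 kcal/mol in electronic energy above the complex of the two partners at ωB97M-V/def2-TZVP//B3LYP-D3(BJ)/def2-SVP in the gas phase. At the geometry's own level, counted from the complex of the two partners the barrier in electronic energy at B3LYP-D3(BJ)/def2-SVP in the gas phase is 6.8 kcal/mol higher than counted from the separated molecules. One caution: in a basis of this size each partner borrows the other's basis functions once the two are close, which lowers the complex and the transition state by a few kcal/mol against the separated molecules (basis-set superposition).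

The level of theory is the remaining variable treated for this case: keeping the structures of the saddle point and of the minima on both sides as B3LYP-D3(BJ)/def2-SVP gave them, the barrier in electronic energy above the separated molecules in the gas phase is 10.9 kcal/mol at B3LYP-D3(BJ)/def2-SVP, 14.5 kcal/mol at M06-2X/6-31G(d), 11.1 kcal/mol at PBE0-D3(BJ)/def2-TZVP and 17.7 kcal/mol at ωB97M-V/def2-TZVP. Two of the shifts are stated separately: set against B3LYP-D3(BJ)/def2-SVP, M06-2X/6-31G(d)//B3LYP-D3(BJ)/def2-SVP raises the barrier, counted from the separated molecules, by 3.6 kcal/mol, both in electronic energy in the gas phase. For the other functional, set against B3LYP-D3(BJ)/def2-SVP, PBE0-D3(BJ)/def2-TZVP//B3LYP-D3(BJ)/def2-SVP moves the barrier, counted from the separated molecules, by 0.2 kcal/mol, which counts as about the same, both in electronic energy in the gas phase.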